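`COc1cc(C[C:5](c2ccc(C)o2)=[O:2])cc(OC)c1OC.[RuH:3]<-1<-2<-3<-4<-56(<-[NH:1](CC[O]6)C)<-[cH]6[cH]1[c]2([cH]3[cH]5[c]46C(C)C)C`

Groups next to the metal first: Ru3 holds the hydride H3 and N1, and N1 also carries H1 and a methyl group. The partner is a ketone with O2 on C5, and C5 bears a methylfuran ring and a trimethoxybenzyl group. The whole step: `COc1cc(C[C:5](c2ccc(C)o2)=[O:2])cc(OC)c1OC.[RuH:3]<-1<-2<-3<-4<-56(<-[NH:1](CC[O]6)C)<-[cH]6[cH]1[c]2([cH]3[cH]5[c]46C(C)C)C>>COc1cc(C[C@H:5](c2ccc(C)o2)[OH:2])cc(OC)c1OC.[Ru:3]<-1<-2<-3<-4<-56([O]CC[N:1]6C)<-[cH]6[c]1([cH]5[cH]4[c]3([cH]62)C)C(C)C`

The step is the reduction of a carbonyl group by a ruthenium hydride and the amine bound beside it. The ligands on Ru3 at the start include cymene and an amino alkoxide. The energies and structures stem from OrbMol v2 (a neural network potential). By the drawing, C5-H3 and O2-H1 form while Ru3-H3 and N1-H1 break.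

The forecaster was given the drawing, the kind of step, the method and a note on the starting form, and no number. The forecaster reasoned that the electron-rich cymene ring and the anionic alkoxide made H3 strongly donating, while H1 on N1 was acidic enough to hold O2. It therefore took the start for a hydrogen-bonded encounter complex with the carbonyl already polarised, and it judged the intrinsic barrier small, with the entropy of association out of play. It reasoned that the furan ring and its methyl group donated into the carbonyl, making C5 less electrophilic and lifting the barrier a little above that of a simple aryl ketone. It judged the benzylic group moderately bulky yet clear of the metal, and it expected the aromatic ring to gain a stabilising contact with cymene. It expected the hydride to move first, with the proton lagging or nearly in step, leaving Ru3-H3 only a little stretched and C5-H3 still long at the saddle point. It reasoned that the end, an unsaturated amido alkoxide fragment held by nitrogen donation and a hydrogen bond to the new alcohol, traded furan conjugation for a new carbon-hydrogen and oxygen-hydrogen bond, and it called the overall change nearly thermoneutral, slightly uphill.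

Now the calculation. At the start and at the end the two molecules lie together as a single complex. In the arrangement computed, the aromatic ring on C5 faces the ring ligand of Ru3. OrbMol v2 approximates ωB97M-V/def2-TZVPD; a small network trained at this level on similar steps corrected the electronic energies. Electronic energies contain no zero-point energy, and a hydrogen moves in this step. The zero is the starting form, in gas-phase electronic energy. The step crosses a saddle point 14.5 kcal/mol above the start. The start is one located arrangement of the partners, in one conformer, which need not be the lowest. The end lies 2.6 kcal/mol above the start.

On to the geometry. At the saddle point C5-H3 reads 1.34 Å, and Ru3-H3 comes to 1.83 Å at the saddle point. O2-H1 is 1.61 Å in the transition structure, and N1-H1 is 1.06 Å in the transition state. At the saddle point O2-C5 measures 1.28 Å, and at the saddle point Ru3-N1 is 2.14 Å. The angle Ru3-H3-C5 is 149° at the transition state, and the angle N1-H1-O2 measures 166° at the saddle. Bond lengths at the start and the end are left out, as too few were checked. The path runs through to the alcohol, and it is less sure that no ion pair, with the hydride alone moved, lies on the way behind a saddle point of its own.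

Verdicts on the forecast to finish. The guess for the barrier, 7.0 kcal/mol, proved 7.5 kcal/mol too low. On the end minus the start the forecaster named 1.0 kcal/mol, which is 1.6 kcal/mol too low. The guess for C5-H3 at the saddle, 1.60 Å, ended up 0.26 Å too long, and for Ru3-H3 at the transition state the guess was 1.73 Å, 0.10 Å too short.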